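What does a reader need to know before believing any figure for this step? The forecaster reasoned from the drawn structures alone. In `C[CH:6](C)/[C:7](=[N:9]\[NH:2]N)[NH2:3]` the isopropyl carbon C6 is bonded to the amidine carbon C7, and H2 sits on the hydrazine nitrogen N2. The products are `C[CH2:6]C` and `N/[N:2]=[N:9]/[C-:7]=[NH2+:3]`. To get there, C6-C7 breaks, N2-H2 breaks, and C6-H2 forms.

The forecaster pictured a cyclic shift of electrons of the retro-ene type. It reasoned that the hydrogen would have to travel across a tighter array of atoms than in the usual case of that type, and that this should make the climb costly. The forecaster judged the nitrogen fragment to be a poor place to end, and it concluded that the transition state should therefore be late. The forecaster thought that putting a hydrogen onto carbon would demand much stretching of the carbon-carbon bond beforehand. It expected no catalytic help from any part of the molecule. From this it guessed a high barrier, a long distance between the two carbons and a forming bond to hydrogen already close to its final shape.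

Which quantity has to be checked at the start? Geometry, because everything else hangs on where the atoms stand at the saddle point. The bond to hydrogen on carbon is the natural place to begin. The optimised saddle point shows C6-H2 at 1.42 Å at the transition state, and the same bond ends as C6-H2 at 1.10 Å at the product end of the path. On that distance, the blind forecast of 1.45 Å for C6-H2 at the transition state is 0.03 Å longer than the calculated value and counts as a hit.

What of the bond that has to let the isopropyl group go? It starts as C6-C7 at 1.52 Å at the reactant end of the path. At the top of the path the calculation finds C6-C7 at 2.41 Å at the transition state. The forecast of 2.15 Å for C6-C7 is 0.26 Å shorter than the calculated value.

And the bond that hands the hydrogen over? Here the structures have N2-H2 at 1.02 Å at the reactant end of the path and then N2-H2 at 1.24 Å at the transition state.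

Distances alone do not tell how far each bond has changed, and a second measure is needed. A word on definitions is due here: the charges are IAO charges and the bond orders are of Wiberg's kind, in the IAO basis, at B3LYP-D3(BJ)/def2-SVP. For the carbon-carbon bond, C6-C7 stands at 70% of its change in bond order at the transition state. For the bond to nitrogen, N2-H2 stands at 45% of its change in bond order, and for the new bond on carbon, C6-H2 stands at 43% of its change in bond order. Though its forecast length was a hit, C6-H2 is less fully formed than the guess of a bond already close to its final shape implied. Between the two breaking bonds, the bond order of N2-H2 at the transition state, 0.50, is larger than that of C6-C7, 0.29. Does the path fall into separate phases? In the calculation, along the path the bonds change in one stage, with a synchronicity of 0.83 at the transition state. How do the three bonds stand as a group? By this measure the three forming and breaking bonds have made 53% of their change in bond order on average at the transition state. Where the saddle point lies along the way is now the question: the blind forecast that the transition state would be late does not hold: this is a central transition state.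

Does charge gather anywhere as the fragments part? On the departing carbon the analysis has a charge of -0.12 e on C6 at the reactant end of the path and a charge of -0.22 e on C6 at the transition state. On its former partner it has a charge of 0.24 e on C7 at the reactant end of the path and a charge of 0.07 e on C7 at the transition state.

Only now is it sensible to ask how high the step is, and a convention must be fixed beforehand: energies are given in electronic energy at ωB97M-V/def2-TZVP//B3LYP-D3(BJ)/def2-SVP in the gas phase, unless something else is named, and a barrier is counted from the minimum at the reactant end of the path. What lies at the far end? The path closes with a 42.1 kcal/mol reaction energy in electronic energy between the minima at the two ends of the path at ωB97M-V/def2-TZVP//B3LYP-D3(BJ)/def2-SVP in the gas phase. Does the height depend on the functional? The geometry level itself yields a barrier of 75.1 kcal/mol in electronic energy above the minimum at the reactant end of the path at B3LYP-D3(BJ)/def2-SVP in the gas phase. A second functional on the same structures yields a barrier of 86.2 kcal/mol in electronic energy above the minimum at the reactant end of the path at M06-2X/def2-TZVP//B3LYP-D3(BJ)/def2-SVP in the gas phase. The reference value is a barrier of 86.1 kcal/mol in electronic energy above the minimum at the reactant end of the path at ωB97M-V/def2-TZVP//B3LYP-D3(BJ)/def2-SVP in the gas phase. Against that value, the blind forecast of 60.0 kcal/mol for the barrier in electronic energy above the minimum at the reactant end of the path at ωB97M-V/def2-TZVP//B3LYP-D3(BJ)/def2-SVP in the gas phase lies 26.1 kcal/mol under the calculated value.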